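`c1ccc([C:6]2=[N:9][C@H:3](C3CC3)[CH2:4]2)cc1>>c1ccc([C:6](/[N:9]=[CH:3]\C2CC2)=[CH2:4])cc1`

`F[C@@H:3]1[CH2:4][C:6](c2ccccc2)=[N:9]1>>F/[CH:3]=[N:9]\[C:6](c1ccccc1)=[CH2:4]`

The pair shown is made of two reactions of a single class: from left to right as drawn, a four-electron ring opening of a 1-azetine each time.

One group separates the two: the cyclopropyl member carries a cyclopropyl ring on C3, the fluoro member a fluorine atom on that same carbon. On the left-hand side of each reaction stands a four-membered ring of three carbons and one nitrogen, with a phenyl group on one ring carbon. In the ring, C3 carries the varied group and one hydrogen, C4 is a methylene, C6 bears the phenyl group, and N9 lies between C6 and C3. On the right-hand side stands an open chain with C4 as a methylene end and C3 at the other end. C4-C3 breaks, and the ring is gone. C4-C6 rises to a double bond, and N9-C3 rises to a double bond. C6-N9 drops to a single bond. The varied group sits directly on C3 on both sides: on the left-hand side on a ring carbon that is one end of C4-C3, on the right-hand side on a carbon of the new double bond to N9. In the cyclopropyl member, one carbon of that group is bonded to C3, and its remaining carbons lie one bond further off.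

Only the medium changes; the reaction energies stay electronic and at B3LYP-D3(BJ)/def2-SVP; one definition serves both members: right-hand side less left-hand side, taken between the reactant and the product, each at its lowest located minimum; reactants and products keep their gas-phase structures, and the solvent model is applied to these in a single-point calculation; a difference of 1.0 kcal/mol or less is too close to call; above that, the lower reaction energy is the more negative or less positive one.

In the gas phase, -4.6 kcal/mol is computed as the reaction energy of the cyclopropyl member, -5.7 kcal/mol as that of the fluoro member: a difference of 1.1 kcal/mol, and the fluoro member lies lower.

In a conductor-like polarizable continuum model of toluene the cyclopropyl member shows a reaction energy of -4.2 kcal/mol, the fluoro member one of -4.7 kcal/mol: a difference of 0.5 kcal/mol, too close to call.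

Run the fluoro member's reaction forwards and the cyclopropyl member's backwards, on paper: the energy of that exchange is the fluoro member's reaction energy less the cyclopropyl member's.

From the gas phase to the conductor-like model of toluene, +0.4 kcal/mol is the shift of the cyclopropyl member's reaction energy and +1.0 kcal/mol that of the fluoro member's; that takes the difference from -1.1 kcal/mol to -0.5 kcal/mol: a change of 0.6 kcal/mol.

Within the class (313 counted pairs from 264 reactions), a reaction energy shifts by 0.5 kcal/mol in the median, a difference by 0.2 kcal/mol (sizes only); eight in ten differences change by 0.5 kcal/mol at most; of 232 pairs with a lower member in the gas phase, that member is still the lower in the conductor-like model of toluene in 225, the other one in none, and the call is too close in 7; that count includes this pair.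

For a pair of the class that was not counted, the difference in the gas phase is kept as the estimate in the conductor-like model of toluene, with 0.5 kcal/mol either way covering eight cases out of ten; the lower member stays the lower in 225 of 232 pairs that can be ranked; the 0.2 kcal/mol of a difference compares with 0.5 kcal/mol for a reaction energy on its own: at least double; what is measured is the change of medium, not the error of the continuum model.

This pair's own difference changes by 0.6 kcal/mol between the two settings, outside the rule's 0.5 kcal/mol; the fluoro member lies lower in the gas phase, while in the conductor-like model of toluene no lower member can be named.

How often such an estimate holds was counted on some computed cases of the class; for further cases it may hold less often.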